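I start with the drawing. `Br[C:3]#[N+:1][O-:2].COB(OC)/[CH:4]=[CH:6]/C>>COB(OC)[C@H:4]1[O:2][N:1]=[C:3](Br)[C@@H:6]1C`

On the left, C3 carries a bromine atom and is triple-bonded to N1. N1 carries a formal plus charge and is joined to O2, which carries a formal minus charge. That makes a chain of three atoms, C3, N1 and O2, and its two ends, C3 and O2, are the atoms that react. I check the right side of the drawing, and the bromine atom still sits on C3.

The second molecule has the double bond C4-C6. C4 carries one hydrogen and a boron atom, and that boron holds two methoxy groups. C6 carries one hydrogen and a methyl group. Each of the two alkene carbons has one group of its own.

The step drawn here, read from left to right, is a 1,3-dipolar cycloaddition of a nitrile oxide to an alkene.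

Now I do the bookkeeping. Two bonds form: C3-C6 and O2-C4. So C3 is joined to the carbon with the methyl group, and O2 is joined to the carbon with the boron group. C4-C6 drops to a single bond. C3-N1 is drawn triple on the left and double on the right. The formal charges on N1 and O2 are gone on the right.

The drawn product holds a ring of five atoms. I walk round it: O2, N1, C3, C6, C4, and back to O2. The boron group stays on C4, and the methyl group stays on C6.

That settles the drawing. The rest needs numbers, and I fix their terms now. Unless something else is named, an energy here is an electronic energy at B3LYP-D3(BJ)/def2-SVP in the gas phase and a barrier is counted from the complex of the two partners. The charges are IAO charges and the bond orders are of Wiberg's kind, in the IAO basis.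

Where does the transition state lie? The transition state comes at 25% of the stretch of the path in which the bonds change.

How far have the bond changes come there? Judged by how far the bond changes have come at the transition state, 22% on average (under 40% early, over 60% late), the transition state is early; the per cent of the stretch says where it lies on the way, which is another measure.

I look at C3 and C6, then at O2 and C4. 25% of the way along the stretch of the path in which the bonds change, the electronic energy at B3LYP-D3(BJ)/def2-SVP in the gas phase lies 9.7 kcal/mol above the complex of the two partners; C3-C6 measures 2.25 Å (bond order 0.26), O2-C4 measures 2.49 Å (0.16).

How high is the climb? The calculation gives a barrier of 9.7 kcal/mol in electronic energy above the complex of the two partners at B3LYP-D3(BJ)/def2-SVP in the gas phase. Beside it stands a barrier of 13.0 kcal/mol in electronic energy above the complex of the two partners at ωB97M-V/def2-TZVP//B3LYP-D3(BJ)/def2-SVP in the gas phase.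

Now I take the same two pairs of atoms again, C3 with C6 and O2 with C4. 98% of the way along the stretch of the path in which the bonds change, the electronic energy at B3LYP-D3(BJ)/def2-SVP in the gas phase lies 32.7 kcal/mol below the complex of the two partners; C3-C6 measures 1.54 Å (bond order 0.97), O2-C4 measures 1.63 Å (0.81).

The path goes on beyond the point at 98% of that stretch: the energy there is still 8.1 kcal/mol above the minimum at the product end of the path. The step has a reaction energy of -40.8 kcal/mol in electronic energy between the minima at the two ends of the path at B3LYP-D3(BJ)/def2-SVP in the gas phase. B3LYP-D3(BJ)/def2-SVP puts this step's reaction energy too high: on the same geometries ωB97M-V/def2-TZVP gives -49.4 kcal/mol.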